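In `COC(OC)[C:1]1=[CH:9][CH2:6]N(C)[CH2:7]1>>COC(OC)[c:1]1[cH:9][cH:6]n(C)[cH:7]1.[H][H]`, three bonds have to be made or broken outright: H6-H7 forms, H6-C6 breaks and C7-H7 breaks. As drawn, from left to right, this step is a loss of dihydrogen from a five-membered ring (a 1,4-elimination across the ring). The reactant, `COC(OC)[C:1]1=[CH:9][CH2:6]N(C)[CH2:7]1`, has a five-membered ring of four carbon atoms and one nitrogen atom. The ring nitrogen bears a methyl group and is bonded to C6 and to C7. C6 and C7 are the two methylene carbons of the ring, each with two hydrogen atoms: H6 is one of the pair on C6, and H7 is one of the pair on C7. The remaining two ring atoms, C9 and C1, are joined by the one double bond of the ring. C9 bears a single hydrogen atom and is bonded to C6. C1 bears the dimethoxymethyl group, a carbon atom with one hydrogen atom and two methoxy groups, and is bonded to C7. H6 and H7 therefore stand on different ring carbons, with the nitrogen between C6 and C7 along one path round the ring and C9 and C1 between them along the other. Three other bonds of the ring change their order in this step. C6-C9 gains double-bond character, C1-C7 gains double-bond character, and C9-C1 drops to a single bond. The bonds of the dimethoxymethyl group and those of the methyl group on nitrogen stand outside the list of changes. No atom carries a formal charge on either side, and one molecule on the left gives two on the right. The ring of `COC(OC)[c:1]1[cH:9][cH:6]n(C)[cH:7]1` is a pyrrole ring, with one hydrogen atom remaining on each of C6 and C7, and `[H][H]` is the dihydrogen made of H6 and H7. B3LYP-D3(BJ)/def2-SVP for energies, geometries and harmonic frequencies alike, an ideal gas at 298.15 K and 1 atm; in this class one molecule passes through the saddle point, and barriers count from the reactant at its lowest located minimum. From electronic to Gibbs free energy a barrier adds three changes: zero-point energy, thermal enthalpy, and entropy times minus the temperature. 44.7 kcal/mol in electronic energy, 40.7 kcal/mol in free energy: a correction of -4.0 kcal/mol. 159 reactions counted for the class: a median correction of -4.1 kcal/mol, four in five between -4.8 kcal/mol and -3.7 kcal/mol; here it lies inside that range. For a further reaction of the class: its electronic barrier less 4.1 kcal/mol, margin 0.7 kcal/mol: enough in at least four of five counted reactions. 44.7 kcal/mol less 4.1 kcal/mol leaves 40.6 kcal/mol; computed: 40.7 kcal/mol; the gap, 0.1 kcal/mol, lies inside the margin.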